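In `COC(=O)[CH:2]=[N+:6]=[N-:4]`, C2 carries one hydrogen and a methyl ester group; in `CCS(=O)(=O)[C:3]#[N:7]`, C3 carries an ethylsulfonyl group, bonded through sulfur. The right side of the step is `CCS(=O)(=O)[C:3]1=[N:7][N:4]=[N:6][C@@H:2]1C(=O)OC`. As drawn, from left to right, this step is a 1,3-dipolar cycloaddition of a diazo compound to a nitrile. The diazo compound is methyl diazoacetate: C2 is doubly bonded to N6, which bears a formal positive charge, and N6 is doubly bonded to the terminal N4, which bears a formal negative charge. The nitrile has C3 triply bonded to the terminal N7, and its sulfur also holds two oxygens and the ethyl group. The product is one neutral molecule with a five-membered ring of two carbons and three nitrogens, linked in the sequence C2, C3, N7, N4, N6. Two bonds form: C2-C3 joins the two carbons, and N4-N7 joins the two terminal nitrogens. No bond breaks as drawn. C2-N6 drops to a single bond. C3-N7, triple in the nitrile, is a double bond in the ring. The formal charges on N6 and N4 are absent from the product, where C2 is drawn as a stereocentre. All energies are electronic energies in the gas phase; each reaction energy is taken between the separate, relaxed molecules of the two sides; both levels are run on one set of geometries, from B3LYP-D3(BJ)/def2-SVP. At M06-2X/def2-TZVP this step's reaction energy is -8.9 kcal/mol; at ωB97M-V/def2-TZVP it is -13.5 kcal/mol: the reaction energy shifts by -4.6 kcal/mol. Among the 63 steps counted for this class, shifts run from -5.3 kcal/mol to -3.9 kcal/mol in eight cases of ten, with a median of -4.5 kcal/mol; this step, one of those counted, lies inside that span. With a further step of this class in hand, the estimate of the reaction energy at ωB97M-V/def2-TZVP is the value at M06-2X/def2-TZVP less 4.5 kcal/mol, allowing 0.8 kcal/mol, as far as that span reaches from the median; the margin is on the shift between the two levels alone, not on how accurate either level is. On this step: -8.9 kcal/mol less 4.5 kcal/mol gives -13.4 kcal/mol, where ωB97M-V/def2-TZVP gives -13.5 kcal/mol, 0.1 kcal/mol away, inside the margin.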